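The bonds to be made and broken stand in the labelled reaction `Fc1c(F)c(F)c(CC[S@@H+:3][SiH2-:5])c(F)c1F>>Fc1c(F)c(F)c(CC[S:3][SiH3:5])c(F)c1F`: Si5-H3 forms and S3-H3 breaks. The step drawn here, read from left to right, is a shift of a hydrogen from sulfur to silicon in the Lewis adduct of a silylene with a single thiol molecule, the second half of the insertion into the S-H bond, computed in the gas phase. The reactant is a single molecule with no net charge that carries two opposite formal charges on neighbouring atoms. S3 bears the positive formal charge and has three bonds: to H3, to Si5 and to a methylene carbon of the side chain. Si5 bears the negative formal charge and also has three bonds: to S3 and to two hydrogens that carry no label. By electron count, each of these two atoms also holds one lone pair. H3 is the sole hydrogen on S3, and the atom that receives it is the direct neighbour of S3. The side chain consists of two methylene groups and links S3 to a six-membered carbon ring. That ring bears five fluorine atoms, one on every ring carbon except the one that carries the chain. What is new in the product is the Si5-H3 bond: Si5 now bears three hydrogens, S3 has two bonds, to the methylene carbon and to Si5, and both atoms are formally uncharged. Electronic energies in the gas phase, barriers from the reactant at its lowest located minimum; both levels on geometries from B3LYP-D3(BJ)/def2-SVP. This step's barrier reads 17.7 kcal/mol at M06-2X/def2-TZVP and 18.8 kcal/mol at ωB97M-V/def2-TZVP, a move by +1.1 kcal/mol. For that change the class's median is +1.0 kcal/mol over 141 steps computed alike; eight of ten lie between +0.7 kcal/mol and +1.3 kcal/mol; this step lies inside that span. Take the barrier at M06-2X/def2-TZVP of a next step computed alike and add the median of its class; the barrier at ωB97M-V/def2-TZVP should lie within 0.3 kcal/mol of that: it held in eight of ten or more of these steps. Left as it stands, this step's 17.7 kcal/mol at M06-2X/def2-TZVP lies 1.1 kcal/mol from its barrier at ωB97M-V/def2-TZVP; counting the median in, the sum is 18.7 kcal/mol, the distance 0.1 kcal/mol: within the allowance. The 141 steps counted include this step.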